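In the step `CC(C)(C)[C:9]#[CH:8].C1CO[BH:2]O1>>CC(C)(C)[C:9](=[CH2:8])[B:2]1OCCO1`, how do B2 and H2 get onto the triple bond, and at what price?

The step drawn here, read from left to right, is a hydroboration of an alkyne by a free monomeric borane, boron and hydrogen adding to one side over four centres. Partner A is `[CH:8]#[C:9]C(C)(C)C`, which bears C8 and C9, and partner B is `[BH:2]1OCCO1`, which bears B2 and H2.

Start with the drawn structures. In partner A, C8 and C9 are joined by the triple bond, C8 carries a hydrogen and C9 carries the tert-butyl group. Partner B is a five-membered ring of boron, two oxygens and two carbons. In that ring, B2 is bonded to both oxygens and to H2. In the product, B2 stands on C9, the carbon with the tert-butyl group, and C8 carries two hydrogens, the former H2 among them. Reading across the arrow, C9-B2 forms, C8-H2 forms and B2-H2 breaks, while C9-C8 goes from triple to double in the drawing.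

That leaves several questions. Does anything lie between the two ends of the path? How long are the three bonds at the saddle point, and which new bond has come further? Which partner gives electrons? What does each partner pay to take up its shape, and how high is the climb?

The path has a single stage, and the optimised saddle point has a single imaginary frequency of 634i cm-1. Its geometry shows 1.77 Å for C9-B2 and 1.70 Å for C8-H2 and 1.27 Å for B2-H2 at the transition state. For comparison, the path ends with C9-B2 measuring 1.56 Å at the product end of the path and C8-H2 measuring 1.09 Å.

Bond orders come next: by bond order is meant the Wiberg bond order in the IAO basis, by charge the IAO charge, at B3LYP-D3(BJ)/def2-SVP. The bond order of C9-B2 at the transition state, 0.53, is larger than that of C8-H2, 0.17, and C9-B2 is further along than C8-H2 at the transition state. As for progress, C9-B2 stands at 53% of its change in bond order at the transition state, and C8-H2 stands at 18% of its change in bond order. B2-H2 stands at 31% of its change in bond order. The three forming and breaking bonds have made 34% of their change in bond order on average, and the transition state is early.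

Now the flow of electrons between the partners. Partner A has given up 0.24 e of charge at the transition state, and partner B has taken up 0.24 e of charge at the transition state. The frontier orbitals point the same way: the gap from the HOMO of partner A to the LUMO of partner B at B3LYP-D3(BJ)/def2-SVP, 8.1 eV, is smaller than the gap from the HOMO of partner B to the LUMO of partner A at B3LYP-D3(BJ)/def2-SVP, 9.1 eV. At the carbon that receives hydrogen, the reactant end has -0.25 e on C8 at the reactant end of the path, and the saddle point has -0.08 e on C8 at the transition state.

Then the energies. The level is ωB97M-V/def2-TZVP//B3LYP-D3(BJ)/def2-SVP in the gas phase, the energies are given in enthalpy and a barrier is counted from the complex of the two partners, unless something else is named. For the shape of each partner, the electronic distortion energy of partner B at B3LYP-D3(BJ)/def2-SVP in the gas phase, 31.3 kcal/mol, is larger than that of partner A, 8.7 kcal/mol. Between the bent partners the calculation finds an electronic interaction energy of -9.9 kcal/mol between the two distorted partners at the transition state at B3LYP-D3(BJ)/def2-SVP in the gas phase.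

How high is the climb? The answer is a barrier that comes to 36.3 kcal/mol in enthalpy above the complex of the two partners at ωB97M-V/def2-TZVP//B3LYP-D3(BJ)/def2-SVP in the gas phase. Where does the step end? The path closes with a reaction energy that comes to -40.1 kcal/mol in enthalpy between the minima at the two ends of the path at ωB97M-V/def2-TZVP//B3LYP-D3(BJ)/def2-SVP in the gas phase.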